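The question is which groups stand at the reacting atoms of the step `C[c:7]1[n:5][n:8][cH:10][n:4][n:3]1.COC[C:1]#[C:11]C>>COC[C:1]1=[C:11](C)[C@@:7]2(C)[N:5]=[N:8][C@@H:10]1[N:4]=[N:3]2`, and which bonds are new and which are gone on its product side. The step drawn here, read from left to right, is a Diels-Alder reaction of an azine with an alkyne. The azine is a ring of six members, four nitrogen atoms and two carbon atoms. Its carbon atom C7 carries a methyl group and its carbon atom C10 carries a hydrogen, and two nitrogen atoms separate C7 from C10 on either way round the ring. The alkyne has its triple bond between C1 and C11, with a methoxymethyl group on C1 and a methyl group on C11. The product is one molecule, a bicycle with C7 and C10 as its bridgeheads and three bridges of two atoms each. Two bonds are new. C7-C11 forms between the two carbon atoms that carry methyl groups, and C10-C1 forms between the ring carbon with the hydrogen and the alkyne carbon with the methoxymethyl group. No bond breaks as drawn. C11-C1 drops to a double bond. N3-N4 and N5-N8 each rise to a double bond, while C7-N3, C7-N5, N4-C10 and N8-C10 each drop to a single bond. C7 and C10 are stereocentres in the product as drawn. The level is B3LYP-D3(BJ)/def2-SVP in the gas phase, for geometries and harmonic frequencies too; in this class two molecules become one; for both reaction energies the reactant side's energy is taken off the product side's: a difference between the separate, relaxed molecules of the two sides. This step has an electronic reaction energy of -40.2 kcal/mol; with zero-point energy it stands at -36.6 kcal/mol: a correction of +3.6 kcal/mol. Zero-point energy is what vibrations hold even at absolute zero, and the correction is its change from the reactant side to the product side; where two molecules join, part of their translation and rotation turns into new vibrations, which add to the product side's zero-point energy. Over 30,156 computed steps of every class in which two molecules become one (up to 28 non-hydrogen atoms), the median correction is +4.5 kcal/mol, four in five from +3.4 kcal/mol to +5.6 kcal/mol; for a step whose class is not counted, that gives the rule by the count of molecules: electronic reaction energy plus 4.5 kcal/mol, margin 1.1 kcal/mol. That count is mostly of cycloadditions, though, and a whole class of any kind can lie outside its margin. Among 182 counted steps of this class the median correction is +3.5 kcal/mol; +3.0 kcal/mol to +3.9 kcal/mol holds four in five; this step lies inside that range. Knowing the class sharpens the estimate: add 3.5 kcal/mol to the electronic reaction energy of a further step to reach the one with zero-point energy, margin 0.5 kcal/mol, and at least four in five of the counted corrections lie that near the median; what the margin covers is the correction's spread, not the error of a reaction energy. This step by the count of molecules: -35.7 kcal/mol, against -36.6 kcal/mol from the calculation, a gap of 0.9 kcal/mol, inside the count's margin of 1.1 kcal/mol. The class's rule on this step: -40.2 kcal/mol plus 3.5 kcal/mol gives -36.7 kcal/mol, which lies 0.1 kcal/mol from the computed -36.6 kcal/mol, inside the class's margin of 0.5 kcal/mol; on this step the class's rule is the closer of the two.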